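`O=C(O)[C@]1([OH:2])C=C([C@@H](Cl)Cc2ccccc2)[C@@H](O)[C@H](O)C1.CN(C)c1cc[n+:1]([C:4](C)=O)cc1.CC(=O)[O-:6]`

O2 is the hydroxyl oxygen on a ring carbon that also carries the carboxylic acid group, and H2 is the hydrogen on O2. C4 is the acetyl carbon, bonded to the ring nitrogen N1 of the cationic dimethylaminopyridinium, and O6 is the charged oxygen of the acetate. The substrate ring has six carbons, a carbon-carbon double bond and two further hydroxyl groups. The reaction as drawn is `O=C(O)[C@]1([OH:2])C=C([C@@H](Cl)Cc2ccccc2)[C@@H](O)[C@H](O)C1.CN(C)c1cc[n+:1]([C:4](C)=O)cc1.CC(=O)[O-:6]>>C[C:4](=O)[O:2][C@@]1(C(=O)O)C=C([C@@H](Cl)Cc2ccccc2)[C@@H](O)[C@H](O)C1.CC(=O)[OH:6].CN(C)c1cc[n:1]cc1`. The change drawn is an acyl transfer from an acyl pyridinium ion to an alcohol, with a carboxylate taking the proton. O2-C4 forms and H2-O6 forms, C4-N1 breaks and O2-H2 breaks. The drawn structures leave open the geometry of the transition state and its energy.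

The forecaster had the drawings, the changing bonds, the method and what was asked, but no number. The forecaster reasoned that the acetyl dimethylaminopyridinium should be very electrophilic and that acetate should be a powerful base in the gas phase. The forecaster judged that these two features should keep the intrinsic barrier down. The forecaster pictured acetate tightly paired with the cationic ring, and it expected some cost in reorganising that pair. It reasoned that the ring carbons and the acid group flanking O2 should hinder its approach to C4. The forecaster expected the barrier to exceed that for a primary alcohol. The forecaster reasoned that a developing alkoxide-like oxygen would make attack on C4 effective. It expected O2-H2 to be stretched at the saddle point until H2 lay close to shared between the two oxygens. The forecaster judged the departing aminopyridine a good leaving group and expected C4 to be becoming tetrahedral. It concluded that C4-N1 should be clearly weakened but unbroken at the transition state.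

The reactant side of the calculation shows a C4-N1 length of 1.45 Å in the path's first minimum and O2-H2 measuring 1.02 Å in the path's first minimum. The optimised transition state shows O2-C4 at 1.96 Å and H2-O6 at 1.02 Å and C4-N1 at 1.53 Å and O2-H2 at 1.55 Å. For the bond to the pyridine nitrogen, the guess of 1.90 Å for C4-N1 lay 0.37 Å too long. The guess of 1.25 Å for O2-H2 ended up 0.30 Å too short. GFN2-xTB supplied the bond orders, of Wiberg's kind. The same structure carries O2-C4 with a bond order of 0.35 at the saddle and C4-N1 with a bond order of 0.83. Around H2, the computation yields H2-O6 with a bond order of 0.71 and O2-H2 with a bond order of 0.13.

The energy of the step comes next. Barriers are counted from the path's first minimum, as gas-phase electronic energy; in that minimum the molecules lie together as one complex. The source of both energies and geometries is OrbMol v2 (a neural network potential). The potential was trained to match ωB97M-V with def2-TZVPD. Electronic energies were corrected by a small network taught on similar steps at the potential's target DFT level. The calculation assigns this step a barrier that comes to 8.4 kcal/mol. The blind forecast of 13.0 kcal/mol for the barrier lay 4.6 kcal/mol too high. On the product side stands an energy of reaction of -12.2 kcal/mol from start to end of the path, with the products together as one complex. One arrangement and conformer of the partners was followed, and a lower one may exist. Zero-point energy is left out of the electronic energies, while a hydrogen moves in this step. The path ends with the pyridine off the carbon, and a shallow adduct in between cannot be ruled out at the reference level.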